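A: Start at the reactant end of the path, with the reaction as drawn: `CO[C:3](=[CH2:8])[CH-:5][N+:6]#[C:1]c1ccc(Cl)cc1>>CO[C:3]1=[CH:5][N:6]=[C:1](c2ccc(Cl)cc2)[CH2:8]1`.

B: Read me the left side.

A: Follow the chain C8, C3, C5, N6, C1. C8 is a methylene end, joined by a double bond to C3, and C3 carries the methoxy group. C3 is also bonded to C5, which has one hydrogen and the formal negative charge. C5 is bonded to N6, which has the formal positive charge and a triple bond to C1. C1 carries the chlorophenyl ring.

B: And the right side?

A: The two ends of that chain are joined: C1-C8 forms. It is the only new bond as drawn, and nothing breaks. The product contains a five-membered ring. Its members are C3, C5, N6, C1 and C8.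

B: What happens to the bonds already there?

A: C5-C3 rises to a double bond and C3-C8 drops to a single bond. C1-N6 is drawn double on the right. The methoxy group stays on C3 and the chlorophenyl ring stays on C1.

B: What do we call the step?

A: As drawn, from left to right, this step is a 1,5-electrocyclisation of a C-vinyl nitrile ylide.

B: Then set out the conventions for the numbers.

A: Unless the sentence names something else, read every energy as electronic energy at B3LYP-D3(BJ)/def2-SVP in the gas phase and every barrier as measured from the minimum at the reactant end of the path. Also, bond orders are Wiberg bond orders in the IAO basis.

B: Take the atoms that have to meet, C1 and C8.

A: 1% into the stretch of the path in which the bonds change, the electronic energy at B3LYP-D3(BJ)/def2-SVP in the gas phase stands at 9.4 kcal/mol above the minimum at the reactant end of the path; C1-C8 is 2.76 Å long (bond order 0.12).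

B: Where does the transition state lie?

A: 31% of the stretch of the path in which the bonds change lies before the transition state.

B: How far has the bond change come at that point?

A: Judged by how far the bond change has come at the transition state, 25% (under 40% early, over 60% late), the transition state is early; the per cent of the stretch says where it lies on the way, which is another measure.

B: How high does it stand?

A: The calculation gives a 12.4 kcal/mol barrier above the minimum at the reactant end of the path, in electronic energy at B3LYP-D3(BJ)/def2-SVP in the gas phase. Beside it stands an 11.2 kcal/mol barrier above the minimum at the reactant end of the path, in electronic energy at ωB97M-V/def2-TZVP//B3LYP-D3(BJ)/def2-SVP in the gas phase.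

B: Do the bonds change in separate stages?

A: Along the path the bonds change in one stage.

B: At what point of the stretch has C1-C8 come midway?

A: C1-C8 has made half of its change by 50% of the stretch of the path in which the bonds change.

B: And C1-C8 beyond the transition state?

A: 73% into the stretch of the path in which the bonds change, the electronic energy at B3LYP-D3(BJ)/def2-SVP in the gas phase stands at 3.4 kcal/mol below the minimum at the reactant end of the path; C1-C8 is 1.94 Å long (bond order 0.78).

B: The path goes on beyond the point at 73% of that stretch: the energy there is still 36.0 kcal/mol above the minimum at the product end of the path. The whole step comes out with a reaction energy that comes to -39.4 kcal/mol between the minima at the two ends of the path, in electronic energy at B3LYP-D3(BJ)/def2-SVP in the gas phase.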